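All four members share one reacting core, and the 3-cyanophenyl member shows it as drawn: `C[C:8](C)(/[CH:1]=[CH:6]/c1cccc(C#N)c1)[O:7][C:5]#[N:2]>>C[C:8](C)=[CH:1][C@@H:6](c1cccc(C#N)c1)[N:2]=[C:5]=[O:7]`. C8 bears two methyl groups and O7. O7 is joined to C5, and C5 is joined to N2 by a triple bond, which makes N2 the terminal atom of the cyanate group. C8 is also joined to C1, and C1 is joined by a double bond to C6. C6 bears one hydrogen and the aryl ring.

The drawing fixes what has to change. N2-C6 forms and O7-C8 breaks in the same step. C1-C6 drops to a single bond, and C8-C1 rises to a double bond. C5-O7 rises to a double bond as well, and N2-C5 is drawn as a double bond in the isocyanate product. The reacting atoms N2, C5, O7, C8, C1 and C6 form a ring of six atoms at the transition state.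

The variation lies outside that ring, in the aryl group on C6. Every member keeps the two methyl groups on C8 and the same cyanate group on O7. Two members carry a single group meta to the ring carbon bonded to C6: the 3-cyanophenyl member and the 3-nitrophenyl member, `CC(C)(/C=C/c1cccc([N+](=O)[O-])c1)OC#N`. The 4-(trifluoromethyl)phenyl member, `CC(C)(/C=C/c1ccc(C(F)(F)F)cc1)OC#N`, carries its single group para to that ring carbon. The pentafluorophenyl member, `CC(C)(/C=C/c1c(F)c(F)c(F)c(F)c1F)OC#N`, has fluorine on all five other ring carbons, and two of these fluorines stand ortho to it.

From the structures alone one would look to the aryl ring for any difference between the members. The forecaster pictured a transition state with partial negative charge on the cyanate fragment and partial positive charge spread over C8, C1 and C6. The forecaster reasoned that the aryl ring on C6 would decide how well the allylic fragment would tolerate that charge. All four rings were expected to withdraw electrons, and the barrier was expected to follow the strength of that withdrawal at the benzylic position. The forecaster judged that the para trifluoromethyl group would be the mildest perturbation. The forecaster thought that the meta nitro group would be a stronger inductive acceptor than the meta cyano group, and that it would destabilise the cationic character more. The forecaster reasoned that the five fluorines would make the pentafluorophenyl ring the most electron-poor of the set, and that its two ortho fluorines would also press on the region of the forming N2-C6 bond. The forecaster expected the barrier to rise from the 4-(trifluoromethyl)phenyl member through the 3-cyanophenyl and 3-nitrophenyl members to the pentafluorophenyl member.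

How high do the four barriers stand? Unless something else is named, barriers are counted from the minimum at the reactant end of the path and given in electronic energy, in the gas phase, at ωB97M-V/def2-TZVP//B3LYP-D3(BJ)/def2-SVP. The blind forecast that the barriers would rise in the order the 4-(trifluoromethyl)phenyl member, the 3-cyanophenyl member, the 3-nitrophenyl member and the pentafluorophenyl member stays open: the calculation does not settle it: in rising order of the barrier in electronic energy above the minimum at the reactant end of the path at ωB97M-V/def2-TZVP//B3LYP-D3(BJ)/def2-SVP in the gas phase: the 3-nitrophenyl member, 14.9 kcal/mol, and the 3-cyanophenyl member, 15.0 kcal/mol, and the 4-(trifluoromethyl)phenyl member, 15.3 kcal/mol, and the pentafluorophenyl member, 15.7 kcal/mol, about the same. The series covers a range of 0.8 kcal/mol between the lowest and the highest value of the barrier in electronic energy above the minimum at the reactant end of the path at ωB97M-V/def2-TZVP//B3LYP-D3(BJ)/def2-SVP in the gas phase in the series.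

Does the reaction energy change from member to member along with the barrier? In rising order of the reaction energy in electronic energy between the minima at the two ends of the path at ωB97M-V/def2-TZVP//B3LYP-D3(BJ)/def2-SVP in the gas phase: the 3-nitrophenyl member, -21.4 kcal/mol, and the 3-cyanophenyl member, -21.3 kcal/mol, and the 4-(trifluoromethyl)phenyl member, -21.1 kcal/mol, and the pentafluorophenyl member, -20.6 kcal/mol, about the same.

The next questions concern the saddle point itself: how far the two drawn bonds have come there, how evenly they change, and where the charge sits. For these, the bond orders are of Wiberg's kind, in the IAO basis and the charges are IAO charges, at B3LYP-D3(BJ)/def2-SVP. The transition state is central in all four members. The two forming and breaking bonds have made 43% of their change in bond order on average at the transition state of the 3-cyanophenyl member; the two forming and breaking bonds have made 42% of their change in bond order on average at the transition state of the 3-nitrophenyl member. In the same way, the two forming and breaking bonds have made 42% of their change in bond order on average at the transition state of the pentafluorophenyl member; the two forming and breaking bonds have made 42% of their change in bond order on average at the transition state of the 4-(trifluoromethyl)phenyl member.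

How evenly do the two bonds change? The calculation assigns a synchronicity of 0.32 at the transition state of the 3-cyanophenyl member and a synchronicity of 0.32 at the transition state of the 3-nitrophenyl member. Beside these stand a synchronicity of 0.31 at the transition state of the pentafluorophenyl member and a synchronicity of 0.32 at the transition state of the 4-(trifluoromethyl)phenyl member.

Which of the two bonds has travelled further in each member? At the transition state of the 3-cyanophenyl member, O7-C8 is further along than N2-C6, and at the transition state of the 3-nitrophenyl member, O7-C8 is further along than N2-C6. The remaining pair can be stated in the same terms: O7-C8 is further along than N2-C6 at the transition state of the pentafluorophenyl member, and at the transition state of the 4-(trifluoromethyl)phenyl member, N2-C6 is less advanced than O7-C8.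

Last come the charges, beginning with the two atoms of the forming bond. The optimised structures carry -0.45 e on N2 at the transition state of the 3-cyanophenyl member and -0.02 e on C6. The next member has -0.45 e on N2 at the transition state of the 3-nitrophenyl member and -0.02 e on C6. Then come -0.44 e on N2 at the transition state of the pentafluorophenyl member and -0.03 e on C6, and finally -0.45 e on N2 at the transition state of the 4-(trifluoromethyl)phenyl member and -0.02 e on C6. The atoms of the breaking bond carry -0.43 e on O7 at the transition state of the 3-cyanophenyl member and 0.21 e on C8. For the ring with five fluorines, the same two atoms have -0.43 e on O7 at the transition state of the pentafluorophenyl member and 0.21 e on C8.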